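As drawn, the phenyl member runs `c1ccc([C:8]([CH:1]=[C:10]=[O:3])=[O:7])cc1.CS[C:4]#[CH:6]>>CS[c:4]1[o:7][c:8](-c2ccccc2)[cH:1][c:10](=[O:3])[cH:6]1`. The phenyl ring sits on C8, the acyl carbon, which also carries O7 and C1. In the trifluoromethyl member, `[O:3]=[C:10]=[CH:1][C:8](=[O:7])C(F)(F)F`, a trifluoromethyl group stands in that place, and the partner `[CH:6]#[C:4]SC` stays the same. Two bonds form: O7-C4 and C10-C6. C8 receives neither of them, but it is bonded directly to O7, and C1 links it to C10. The product `CSc1cc(=O)cc(-c2ccccc2)o1` holds a six-membered ring.

What should this one change do to the barrier? The forecaster pictured O7, C8, C1 and C10 as an electron-poor diene and the alkyne as its two-atom partner. It reasoned that the sulfur lone pair would push density onto C6. The trifluoromethyl group on C8 should act as a strong inductive acceptor, lower the diene's empty orbital and make both bond-forming sites more electrophilic. The phenyl group should conjugate with the carbonyl and leave the ketene less electron-poor. That conjugation would be partly disturbed on the way to the ring geometry, and the phenyl member would pay a price for it. The forecaster expected the trifluoromethyl member to have the lower barrier, and it guessed the width of the gap.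

What follows is electronic energy at ωB97M-V/def2-TZVP on geometries from B3LYP-D3(BJ)/def2-SVP in the gas phase wherever nothing else is named, with each barrier counted from the separated molecules. The blind forecast that the trifluoromethyl member would have the lower barrier holds: the barrier in electronic energy above the separated molecules at ωB97M-V/def2-TZVP//B3LYP-D3(BJ)/def2-SVP in the gas phase for the trifluoromethyl member, 9.8 kcal/mol, is lower than that for the phenyl member, 13.2 kcal/mol. As for the width, the blind forecast of 4.0 kcal/mol for the gap by which the trifluoromethyl member would lie below the other, both barriers taken in electronic energy above the separated molecules at ωB97M-V/def2-TZVP//B3LYP-D3(BJ)/def2-SVP in the gas phase, came out 0.6 kcal/mol too large, which counts as a hit. Set side by side, the barrier in electronic energy above the separated molecules at ωB97M-V/def2-TZVP//B3LYP-D3(BJ)/def2-SVP in the gas phase of the phenyl member lies 3.4 kcal/mol above that of the trifluoromethyl member. The geometries' own energies give a second pair of barriers: the barrier in electronic energy above the separated molecules at B3LYP-D3(BJ)/def2-SVP in the gas phase for the phenyl member, 5.2 kcal/mol, is higher than that for the trifluoromethyl member, 2.1 kcal/mol.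

What do the two transition states look like? The charges are IAO charges and the bond orders are of Wiberg's kind, in the IAO basis, at B3LYP-D3(BJ)/def2-SVP. On the position along the path, the transition state is early in both members.

The group stands on C8, and O7 is bonded to C8. The next bond to ask about is therefore the one at that oxygen, set against the one at the ketene carbon. At the transition state of the phenyl member, O7-C4 is less advanced than C10-C6, and at the transition state of the trifluoromethyl member, O7-C4 is less advanced than C10-C6. Across the pair, the two members are about the same in the share of its change in bond order that O7-C4 has made, the share of its change in bond order that C10-C6 has made, the charge on C10, the charge on C4 and the charge on C6, all at the transition state.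

Where does each step end? The reaction energy in electronic energy between the separate, relaxed molecules of the two sides at ωB97M-V/def2-TZVP//B3LYP-D3(BJ)/def2-SVP in the gas phase for the trifluoromethyl member, -57.1 kcal/mol, and that for the phenyl member, -56.2 kcal/mol, are about the same.

That leaves the oxygen next to the changed group. On this atom, the charge on O7 at the transition state of the trifluoromethyl member, -0.45 e, is more positive than that at the transition state of the phenyl member, -0.50 e.

Does the charge on O7 at the transition state go along with the barrier here?

In this pair the lower barrier in electronic energy above the separated molecules at ωB97M-V/def2-TZVP//B3LYP-D3(BJ)/def2-SVP in the gas phase goes with the less negative charge on O7 at the transition state.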